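The allene `C=[C:5]=[CH2:3]` offers a cumulated pair of double bonds. Its central carbon is C5, and one of its methylene ends is C3. The alkyne `N[C:7]#[C:4][OH:1]` has an amino group on C7 and a hydroxyl group, through O1, on C4. The labelled reaction is `C=[C:5]=[CH2:3].N[C:7]#[C:4][OH:1]>>[H]/[O+:1]=[C-:4]\[C:7]1(N)[C:5](=C)[CH2:3]1`.

What must happen is plain from the drawing. Two new bonds are made, both to the same alkyne carbon: C7-C3 forms and C7-C5 forms. C7, C5 and C3 close a ring of three atoms, and the other double bond of the allene stays outside that ring. The triple bond C4-C7 drops to a single bond, C3-C5 drops to a single bond, and O1-C4 rises to a double bond with formal charges on O1 and C4.

Which new bond would one expect to go ahead? The forecaster reasoned that C7 is the nucleophilic end of a polarized alkyne, which is probably mistaken: the amino group is a stronger donor than the hydroxyl group and should make C4 the nucleophilic end. The forecaster argued that C5 should be the site of attack, since bonding there would leave an allyl-type anion. It therefore expected C7-C5 to be made first, and it expected C7-C3 to close only afterwards. The forecaster pictured a path in two stages through a single transition state. The forecaster thought that this transition state should be central. The forecaster also reasoned that dismantling a triple bond should make the barrier high.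

Before the path is followed, the conventions: the level is B3LYP-D3(BJ)/def2-SVP in the gas phase and the energies are given in electronic energy, unless something else is named; a barrier is counted from the complex of the two partners. Also, bond orders are Wiberg bond orders in the IAO basis.

Where do the atoms stand near the reactant end? The two distances from C7 are the thing to look at: at 3% of the stretch of the path in which the bonds change the electronic energy at B3LYP-D3(BJ)/def2-SVP in the gas phase is 32.6 kcal/mol above the complex of the two partners, with C7-C3 at 2.47 Å (bond order 0.07), C7-C5 at 2.72 Å (0.03).

Where does the top of the path lie? The calculation gives the answer that the transition state comes at 37% of the stretch of the path in which the bonds change. On its position: the blind forecast that the transition state would be central does not hold: judged by how far the bond changes have come, the transition state is early.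

How high is that top? The calculation gives a barrier of 42.5 kcal/mol in electronic energy above the complex of the two partners at B3LYP-D3(BJ)/def2-SVP in the gas phase. Beside it stands a barrier of 44.2 kcal/mol in electronic energy above the complex of the two partners at ωB97M-V/def2-TZVP//B3LYP-D3(BJ)/def2-SVP in the gas phase. On the height: the blind forecast of 35.0 kcal/mol for the barrier in electronic energy above the complex of the two partners at B3LYP-D3(BJ)/def2-SVP in the gas phase was 7.5 kcal/mol too low.

Do the two new bonds change one after the other? C7-C3 reaches half of its change at 41% of the stretch of the path in which the bonds change, and C7-C5 reaches half of its change at 63% of that stretch. On the sequence: the blind forecast that C7-C5 would change before C7-C3 along the path does not hold: along the path C7-C5 lags behind C7-C3.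

Does the path divide? On its shape: the forecast that the path would run in two stages does not hold: the path runs in one stage.

What remains is the product end, where the ring of C7, C5 and C3 is to be inspected once more through the same two distances: at 99% of the stretch of the path in which the bonds change the electronic energy at B3LYP-D3(BJ)/def2-SVP in the gas phase is 0.7 kcal/mol above the complex of the two partners, with C7-C3 at 1.55 Å (bond order 0.89), C7-C5 at 1.62 Å (0.82).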